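How far can somebody get with this transition state from the drawn structures alone, and where does the calculation then land?

Start with what the forecaster could see and what it could not. It had the structures, the bonds that change, the level of theory, the medium and the question asked of it, and it had no number from the calculation. It could name the atoms that meet, and it had no distance and no energy.

The reaction as drawn is `CC(=O)[CH:8]=[N+:3]=[N-:2].C1COC([C:5]#[CH:4])O1>>CC(=O)[C@@H:8]1[N:3]=[N:2][C:5](C2OCCO2)=[CH:4]1`. The step drawn here, read from left to right, is a 1,3-dipolar cycloaddition of a diazo compound to an alkyne. Partner A is `CC(=O)[CH:8]=[N+:3]=[N-:2]`, which bears N2, N3 and C8, and partner B is `[CH:4]#[C:5]C1OCCO1`, which bears C4 and C5.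

Read the drawing with me. In partner A, C8 carries one hydrogen and an acetyl group, and it is bonded to N3, which is bonded in turn to the terminal nitrogen N2. In partner B, C4 and C5 are joined by a triple bond. C4 carries a hydrogen, and C5 carries a five-membered ring with two oxygens in it. In the product, C8-C4 and N2-C5 are the new bonds, so C8, N3, N2, C5 and C4 make up a five-membered ring. C8-N3 drops to a single bond, and the ring keeps a double bond between N3 and N2 and another between C4 and C5.

Now follow the forecaster's reasoning. The forecaster reasoned that the acetyl group on C8 would pull electron density out of the dipole. It expected a less nucleophilic dipole, so the barrier should be higher than for a bare diazoalkane adding to a simple alkyne. The forecaster argued that the s-trans arrangement would give N2 no help. It reasoned that C4 would be the more exposed and more electrophilic end of the alkyne. The forecaster expected C8-C4 to form between the nucleophilic carbon and that bare end, while N2-C5 would form at the carbon bearing the acetal. It expected an asynchronous transition state with C8-C4 considerably shorter than N2-C5. Both partial bonds should still be long beside the final single bonds, and the alkyne should be only slightly bent. The forecaster concluded that the transition state would be central. The forecaster guessed a value for the barrier and one for each of the two distances.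

Let us go through the calculation one item at a time. The path runs in one stage.

Take the new carbon-carbon bond: the optimised structure has a C8-C4 distance of 2.20 Å at the transition state. The forecast of 2.20 Å for C8-C4 turned out exactly right, which counts as a hit. The finished ring carries a C8-C4 distance of 1.49 Å at the product end of the path.

Turn to the nitrogen-carbon bond, where the calculation has an N2-C5 distance of 2.25 Å at the transition state. The forecast of 2.45 Å for N2-C5 turned out 0.20 Å too long. In the finished ring we meet an N2-C5 distance of 1.43 Å at the product end of the path.

For the bond changes we need two further quantities, and charges are IAO charges and bond orders are Wiberg bond orders in the IAO basis, at B3LYP-D3(BJ)/def2-SVP. The bond order of C8-C4 at the transition state, 0.32, and that of N2-C5, 0.28, are about the same. Inside the partners, the calculation shows a bond order of 1.26 for C8-N3 at the transition state, a bond order of 2.52 for C4-C5 and a bond order of 2.29 for N3-N2. Put against the two ends of the path, C8-C4 stands at 31% of its change in bond order, and N2-C5 stands at 25% of its change in bond order. On average the two forming bonds stand at 28% of their change in bond order. The blind forecast that the transition state would be central does not hold: the transition state is early.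

On charge, partner A has given up 0.07 e of charge at the transition state, and partner B has taken up 0.07 e of charge at the transition state. At the carbon end of the dipole, the calculation sets C8 with a charge of -0.27 e at the reactant end of the path beside C8 with a charge of -0.16 e at the transition state.

That leaves the energies, and the convention comes in now: unless the sentence names something else, read every energy as electronic energy at B3LYP-D3(BJ)/def2-TZVP on geometries from B3LYP-D3(BJ)/def2-SVP in the gas phase and every barrier as measured from the complex of the two partners. The step as a whole comes out at a -37.8 kcal/mol reaction energy in electronic energy between the minima at the two ends of the path at B3LYP-D3(BJ)/def2-TZVP//B3LYP-D3(BJ)/def2-SVP in the gas phase.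

How much does the medium move the barrier? At B3LYP-D3(BJ)/def2-SVP, in electronic energy, the SMD (solvation model based on density) continuum model of toluene in place of the gas phase moves the barrier, counted from the complex of the two partners, by 0.0 kcal/mol: the two values count as about the same. At B3LYP-D3(BJ)/def2-SVP, in electronic energy, the SMD (solvation model based on density) continuum model of acetonitrile in place of the gas phase moves the barrier, counted from the complex of the two partners, by 0.2 kcal/mol: the two values count as about the same.

Now the height of the barrier itself. Keeping the structures of the saddle point and of the minima on both sides as B3LYP-D3(BJ)/def2-SVP gave them, the barrier in electronic energy above the complex of the two partners in the gas phase is 20.3 kcal/mol at B3LYP-D3(BJ)/def2-SVP, 20.4 kcal/mol at B3LYP/6-31G(d), 21.3 kcal/mol at M06-2X/6-31G(d), 19.2 kcal/mol at PBE0-D3(BJ)/def2-TZVP and 21.1 kcal/mol at B3LYP-D3(BJ)/def2-TZVP. The blind forecast of 22.0 kcal/mol for the barrier in electronic energy above the complex of the two partners at B3LYP-D3(BJ)/def2-TZVP//B3LYP-D3(BJ)/def2-SVP in the gas phase turned out 0.9 kcal/mol too high, which counts as a hit. B3LYP-D3(BJ)/def2-TZVP puts this step's reaction energy too high: on the same geometries ωB97M-V/def2-TZVP gives -46.2 kcal/mol.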